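`Fc1ccc([N:8]=[N+:7]=[N-:6])cc1.C[C:1]#[C:4]C=O`

Student: How high is the barrier for this ring closure, and how does the number depend on the level that is named with it?

Tutor: Begin with the bonds. N8-C4 forms and N6-C1 forms; these are the two new bonds, and nothing in the drawn structures has to break. The azide `Fc1ccc([N:8]=[N+:7]=[N-:6])cc1` carries three nitrogen atoms in a row: N8 is bonded to the fluorophenyl ring, N7 is the middle atom with the formal positive charge, and N6 is the terminal atom with the formal negative charge. The alkyne `C[C:1]#[C:4]C=O` has a methyl group on C1 and an aldehyde group on C4. N8 and N6 are both bonded to N7. C4 and C1 are bonded to each other. The two new bonds close a ring. In the product `C[c:1]1[n:6][n:7][n:8](-c2ccc(F)cc2)[c:4]1C=O` that ring has five members, and the carbon that carries the aldehyde stands next to the nitrogen that bears the aryl group.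

Now to your question. How high does the saddle point lie above the two molecules, and what does each level say about it? The structures were optimised at B3LYP-D3(BJ)/def2-SVP in the gas phase; the two other levels are single points on those structures. A word on convention comes before any number: energies are given in electronic energy at B3LYP-D3(BJ)/def2-SVP in the gas phase, unless something else is named, and a barrier is counted from the separated molecules.

For the barriers themselves, with the saddle point and the minima on both sides kept as optimised at B3LYP-D3(BJ)/def2-SVP, the barrier in electronic energy above the separated molecules in the gas phase comes to 12.0 kcal/mol at B3LYP-D3(BJ)/def2-SVP, 21.4 kcal/mol at M06-2X/def2-TZVP and 21.2 kcal/mol at ωB97X-D/def2-TZVP.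

What does the reaction release once the ring is closed? At the geometry's own level the calculation finds a reaction energy of -71.7 kcal/mol in electronic energy between the separate, relaxed molecules of the two sides at B3LYP-D3(BJ)/def2-SVP in the gas phase. The next level in line yields a reaction energy of -68.3 kcal/mol in electronic energy between the separate, relaxed molecules of the two sides at M06-2X/def2-TZVP//B3LYP-D3(BJ)/def2-SVP in the gas phase. The third has a reaction energy of -70.7 kcal/mol in electronic energy between the separate, relaxed molecules of the two sides at ωB97X-D/def2-TZVP//B3LYP-D3(BJ)/def2-SVP in the gas phase.

How does each barrier stand against that of the geometry's own level? Taking the levels in the same order, going from B3LYP-D3(BJ)/def2-SVP to M06-2X/def2-TZVP//B3LYP-D3(BJ)/def2-SVP, in electronic energy in the gas phase, raises the barrier, counted from the separated molecules, by 9.4 kcal/mol. Likewise, going from B3LYP-D3(BJ)/def2-SVP to ωB97X-D/def2-TZVP//B3LYP-D3(BJ)/def2-SVP, in electronic energy in the gas phase, raises the barrier, counted from the separated molecules, by 9.2 kcal/mol.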